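In `c12oc(c3c4[c:6]c(OC[CH:5]=[CH2:1])c(CN5CCCCC5)cc4oc3c2cccc1)=O>>C1CCN(CC1)Cc1cc2c(c3c(o2)c2ccccc2oc3=O)[c:6]2[CH2:1][CH:5]COc21` one bond has to be made, C1-C6, and none has to break. What happens here is a closure of a six-membered ring by an aryl radical at an allyl group. C6 is the ring carbon that bears no hydrogen as drawn. One neighbour of C6 is a ring-fusion carbon; the other carries the ether oxygen of the allyl group, and the next ring carbon along carries the piperidinylmethyl group. C1 is the terminal methylene of the allyl group, and C5 is the inner carbon, joined to the methylene on oxygen. That oxygen, that methylene and C5 form the tether between C1 and the ring. C1-C5 is a double bond in the reactant and falls to a single bond in the product, where C5 carries one hydrogen and the open valence.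

The drawing raises two questions. How close do C1 and C6 stand at the transition state? And what has become of C1-C5 there? The transition state shows a C1-C6 separation of 2.36 Å at the saddle point, beside C1-C6 measuring 1.51 Å at the end of the path. For the allyl double bond, the computation shows a C1-C5 separation of 1.32 Å at the reactant end of the path, C1-C5 at 1.34 Å at the saddle and C1-C5 at 1.48 Å at the path's product end.

Now the energies. Behind energies and structures stands OrbMol v2 (a neural network potential). For the numbers below, numbers mean gas-phase electronic energy, measured from the minimum on the reactant side. How high is the climb to this transition state? The computation shows a barrier of 5.5 kcal/mol. And where does the step come out? The two sides differ by a -40.5 kcal/mol reaction energy, from one end of the path to the other. The barrier belongs to one starting conformer. The potential stands in for ωB97M-V in def2-TZVPD.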